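A: The forecaster could see the structures, the bonds that change, the level and the medium. It could see no number of the calculation. The step as drawn is `CC(C)O[c:12]1[c:10]([O:13][CH2:2][CH:8]=[CH2:5])[cH:7][cH:11][cH:9][cH:1]1>>CC(C)O[C@@:12]1([CH2:5][CH:8]=[CH2:2])[C:10](=[O:13])[CH:7]=[CH:11][CH:9]=[CH:1]1`.

B: Walk me through it. What joins what?

A: On the left, the ring carries two ether oxygens on neighbouring carbons: O13 on C10, bearing the allyl group, and the isopropoxy oxygen on C12. C12-C5 forms and O13-C2 breaks, so the allyl group moves from O13 to C12 and arrives through its terminal carbon C5. C10-O13 rises to a double bond, C2-C8 rises to a double bond, and C8-C5 drops to a single bond. C12 ends up quaternary, bearing the isopropoxy oxygen and the allyl group, and the six-membered carbon ring now holds a ketone and two carbon-carbon double bonds.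

B: And the name of the step?

A: As drawn, from left to right, this step is a Claisen-type [3,3]-sigmatropic rearrangement of an allyl vinyl or allyl aryl ether, sulfide or amine.

B: What did the forecaster make of the height of the barrier?

A: The forecaster reasoned that the ring must give up its aromatic stabilisation in the transition state. It argued that this cost would push the barrier up.

B: And the bonds at the saddle point?

A: The forecaster expected the carbon-oxygen bond to be stretched and the carbon-carbon bond to stay long. It reasoned that bond formation at a carbon on its way to being quaternary would be less advanced. The forecaster judged both partial bonds to lie roughly midway between bonded and nonbonded, and it concluded that the transition state would be central.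

B: Then to the calculation. What is the convention?

A: For all that follows, the level is ωB97M-V/def2-TZVP//B3LYP-D3(BJ)/def2-SVP in the gas phase, the energies are given in electronic energy and a barrier is counted from the minimum at the reactant end of the path, unless something else is named.

B: How high is the climb?

A: In the calculation, level after level on the same structures (the saddle point and the minima on both sides, from B3LYP-D3(BJ)/def2-SVP), the barrier in electronic energy above the minimum at the reactant end of the path in the gas phase reads 31.2 kcal/mol at B3LYP-D3(BJ)/def2-SVP, 30.6 kcal/mol at B3LYP-D3(BJ)/6-31G(d), 40.2 kcal/mol at M06-2X/6-31G(d), 38.5 kcal/mol at ωB97X-D/def2-TZVP and 38.4 kcal/mol at ωB97M-V/def2-TZVP. The blind forecast of 32.0 kcal/mol for the barrier in electronic energy above the minimum at the reactant end of the path at ωB97M-V/def2-TZVP//B3LYP-D3(BJ)/def2-SVP in the gas phase was 6.4 kcal/mol too low.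

B: What separates the product from the reactant?

A: The step carries a reaction energy of 11.5 kcal/mol at ωB97M-V/def2-TZVP//B3LYP-D3(BJ)/def2-SVP in the gas phase, in electronic energy, between the minima at the two ends of the path.

B: What does the saddle point look like?

A: Six of the labelled atoms form a ring there, in a chair, and a bond that changes lies outside it. The optimised structure has a single imaginary frequency of 272i cm-1. Within that motion, C12-C5 makes up 54% of the stretching of the two forming and breaking bonds in the imaginary mode, and O13-C2 makes up 46% of the stretching of the two forming and breaking bonds in the imaginary mode.

B: Take the new bond.

A: Start from the product: the new bond shows C12-C5 at 1.57 Å at the product end of the path, and the saddle point has C12-C5 at 2.25 Å at the transition state. The forecast of 2.20 Å for C12-C5 was 0.05 Å too short, which counts as a hit.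

B: The one that breaks?

A: It begins with O13-C2 at 1.43 Å at the reactant end of the path and stands with O13-C2 at 2.30 Å at the transition state. The forecast of 2.00 Å for O13-C2 was 0.30 Å too short. For what comes next, charges are IAO charges and bond orders are Wiberg bond orders in the IAO basis, at B3LYP-D3(BJ)/def2-SVP.

B: What do the charges on the departing pair show?

A: O13 carries -0.37 e on O13 at the reactant end of the path and then -0.47 e on O13 at the transition state. C2 carries -0.03 e on C2 at the reactant end of the path and then -0.17 e on C2 at the transition state.

B: How far has each bond come?

A: The saddle point shows a bond order of 0.33 for C12-C5 and a bond order of 0.21 for O13-C2. Around the ring it also shows a bond order of 1.49 for C10-O13 and a bond order of 1.59 for C2-C8. Measured from end to end, C12-C5 has covered 36% of the way to its product bond order, and O13-C2 has covered 78% of the way to its product bond order. On average the two forming and breaking bonds stand at 57% of their change in bond order. The blind forecast that the transition state would be central holds: the transition state is central.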